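In `CC(C)(C)/[C:1]([C:6](=[OH+])[CH:3]=[CH2:7])=[CH:2]\Cl>>CC(C)(C)[C:1]1=[C:6](O)[CH+:3][CH2:7][C@H:2]1Cl`, C1 carries a tert-butyl group, C2 a chlorine and one hydrogen, C6 an oxygen that bears a hydrogen and the formal positive charge, C3 one hydrogen, and C7 two hydrogens. As drawn, from left to right, this step is a Nazarov cyclisation. The reactant is a cation built on a chain of five carbons, running C2, C1, C6, C3, C7, with the protonated carbonyl group at C6, the middle of the chain. A carbon-carbon double bond stands on each side of C6: C1-C2 on one side and C3-C7 on the other, and each of these double bonds is joined to C6 through a single bond. On the substituted arm, the tert-butyl group stands on the inner carbon, C1, and the chlorine on the outer carbon, C2. Across the C1-C2 double bond, the chlorine is cis to the tert-butyl group and trans to C6. The other arm is a plain vinyl group that ends in the methylene carbon C7. The two ends of the chain, C2 and C7, are the atoms that join: the C7-C2 bond forms. C1-C2 drops to a single bond, and C7-C3 drops to a single bond. The new bond closes a five-membered carbocycle. In it, C2 is a stereocentre bearing the chlorine and one hydrogen, C7 is a ring methylene, C3 bears one hydrogen and the formal positive charge, C6 bears a hydroxy group, and C1, with its tert-butyl group, shares the ring's double bond with C6. Gas phase, electronic energies, barriers from the reactant at its lowest located minimum; the geometries come from B3LYP-D3(BJ)/def2-SVP. Between B3LYP-D3(BJ)/def2-SVP and ωB97M-V/def2-TZVP this step's barrier moves by -0.2 kcal/mol: from 16.5 kcal/mol to 16.3 kcal/mol. Of its class 130 steps are computed alike: for them that move has a median of -1.2 kcal/mol, and eight of ten lie between -3.5 kcal/mol and +0.6 kcal/mol: this step lies inside that span. What to allow for on a next step of this class computed alike: 2.3 kcal/mol around the barrier at B3LYP-D3(BJ)/def2-SVP with the class's median added, as in eight of ten or more of these steps. For this step too the sum came within the allowance: 15.3 kcal/mol, 1.0 kcal/mol from its barrier at ωB97M-V/def2-TZVP; without the median added the miss is 0.2 kcal/mol; this step is one of the 130 steps counted.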